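Notes to self, one ring closure to keep straight.

At the reactant end of the path the molecule is `[N-:1]=[N+:4]=[N:7][c:2]1ncc(C(F)F)c[n:5]1`. The six-membered ring holds two nitrogen atoms and carries a difluoromethyl group. The azide chain is attached at C2 and runs N7, N4, N1, with the formal positive charge on N4 and the formal negative charge on the terminal N1. C2 is flanked by two ring nitrogens, and the one that takes part is N5. At this end N1 and N5 share no bond.

Written out with labels, the step is `FC(F)c1cn[c:2]([N:7]=[N+:4]=[N-:1])[n:5]c1>>FC(F)c1cn[c:2]2[n:7][n:4][n:1][n:5]2c1`.

As drawn, from left to right, this step is an azide-tetrazole ring closure.

Reading across the arrow: N7 stays on C2, and N4 stays between N7 and N1. The terminal N1 ends up bonded to the ring nitrogen N5, so N5-N1 forms, and it is the one new bond to follow. On the right-hand side a new five-membered ring is fused to the six-membered one.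

Bond orders are Wiberg bond orders in the IAO basis. By the computed bond orders, C2-N7 goes up and N4-N1 goes down, though the bond to track along the path is N5-N1.

Open points for me to work through. How high is the barrier? Where on the path does the transition state lie? How far has N5-N1 come at that spot? How many stages does the path have? And where does the product end lie relative to the reactant end?

What follows is electronic energy at B3LYP-D3(BJ)/def2-SVP in the gas phase wherever nothing else is named, with each barrier counted from the minimum at the reactant end of the path.

Location of the saddle point comes next: the transition state comes at 49% of the stretch of the path in which the bonds change. The thing to look at there is the gap between N5 and N1, and in the calculation at 49% of the stretch of the path in which the bonds change the electronic energy at B3LYP-D3(BJ)/def2-SVP in the gas phase is 25.1 kcal/mol above the minimum at the reactant end of the path, with N5-N1 at 1.93 Å (bond order 0.48).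

For the height of this saddle point, the calculation has a barrier in electronic energy above the minimum at the reactant end of the path at B3LYP-D3(BJ)/def2-SVP in the gas phase that comes to 25.1 kcal/mol. Beside it stands a barrier in electronic energy above the minimum at the reactant end of the path at ωB97M-V/def2-TZVP//B3LYP-D3(BJ)/def2-SVP in the gas phase that comes to 24.2 kcal/mol.

Now the position of that saddle point in terms of the bonds. Judged by how far the bond changes have come, the transition state is early. For the new bond, N5-N1 is half changed at 59% of the stretch of the path in which the bonds change.

On the number of stages: along the path the bonds change in one stage.

The next place to look is the closing part of the stretch, at the same pair of atoms, now in the new ring. There, at 96% of the stretch of the path in which the bonds change the electronic energy at B3LYP-D3(BJ)/def2-SVP in the gas phase is 11.7 kcal/mol above the minimum at the reactant end of the path, with N5-N1 at 1.44 Å (bond order 1.09). At 96% of that stretch the path is not yet at its end: the energy there lies 4.8 kcal/mol above the minimum at the product end of the path. Across the whole step the calculation finds a 6.9 kcal/mol reaction energy in electronic energy between the minima at the two ends of the path at B3LYP-D3(BJ)/def2-SVP in the gas phase.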